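`COB(OC)[C@@H]1C[C@@H:8]2[CH:9]=[CH:4][C@H:5]1[N:6]=[N:3]2`

The dimethoxyboryl group stands on a ring carbon next to C5, and a methylene group links that carbon to C8. C5 and C8 are the two bridgeheads of the reactant, and three bridges join them: the nitrogen pair N3 and N6, the alkene pair C4 and C9, and the saturated pair that carries boron. N3 is bonded to C8, and N6 is bonded to C5, with a double bond between the two nitrogens. The step as drawn is `COB(OC)[C@@H]1C[C@@H:8]2[CH:9]=[CH:4][C@H:5]1[N:6]=[N:3]2>>COB(OC)[C@@H]1C[CH:8]=[CH:9][CH:4]=[CH:5]1.[N:3]#[N:6]`. The step drawn here, read from left to right, is a retro-Diels-Alder loss of dinitrogen from the bicyclic adduct of an azine and an alkene. On going from left to right, C8-N3 breaks and N6-C5 breaks, and N3 and N6 leave as `N#N`. In the carbon frame, C8-C9 rises to a double bond, C5-C4 rises to a double bond, and C4-C9 drops to a single bond. This leaves the six-membered ring of `COB(OC)[C@H]1C=CC=CC1`, with the boron-bearing carbon and the methylene group still in place.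

The saddle point and the minima on both sides were optimised at B3LYP-D3(BJ)/def2-SVP, and each other level here is a single point on those geometries. How high does the saddle point stand above the reactant at each level? How far does that number differ from one level to another? What follows is electronic energy at B3LYP-D3(BJ)/def2-SVP in the gas phase wherever nothing else is named, with each barrier counted from the reactant at its lowest located minimum.

Two single-point levels stand beside the geometry's own, and the shifts come ahead of the barriers. With B3LYP-D3(BJ)/def2-SVP as the reference, ωB97M-V/def2-TZVP//B3LYP-D3(BJ)/def2-SVP gives a barrier, counted from the reactant at its lowest located minimum, that is 3.5 kcal/mol higher, in electronic energy in the gas phase. The next single point is taken on the same structures. With B3LYP-D3(BJ)/def2-SVP as the reference, ωB97X-D/6-311+G(d,p)//B3LYP-D3(BJ)/def2-SVP gives a barrier, counted from the reactant at its lowest located minimum, that is 3.9 kcal/mol higher, in electronic energy in the gas phase.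

For the height of the saddle point itself, one set of structures, the saddle point and the minima on both sides as optimised at B3LYP-D3(BJ)/def2-SVP, gives a barrier in electronic energy above the reactant at its lowest located minimum in the gas phase of 6.8 kcal/mol at B3LYP-D3(BJ)/def2-SVP, 10.3 kcal/mol at ωB97M-V/def2-TZVP and 10.7 kcal/mol at ωB97X-D/6-311+G(d,p).

Now the energy gap between the two ends of the step. The geometry's own level gives a reaction energy of -33.4 kcal/mol in electronic energy between the separate, relaxed molecules of the two sides at B3LYP-D3(BJ)/def2-SVP in the gas phase. The first single point on these structures comes out at a reaction energy of -36.7 kcal/mol in electronic energy between the separate, relaxed molecules of the two sides at ωB97M-V/def2-TZVP//B3LYP-D3(BJ)/def2-SVP in the gas phase. The second single point comes out at a reaction energy of -35.1 kcal/mol in electronic energy between the separate, relaxed molecules of the two sides at ωB97X-D/6-311+G(d,p)//B3LYP-D3(BJ)/def2-SVP in the gas phase.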